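Look at the reaction as drawn: `C(#N)c1c(-c2ccc(cc2)N(C)C)cc(-c2cc(c([c:9]c2C)OC[CH:8]=[CH2:5])C(C)C)[nH]c1=O>>c1([nH]c(-c2c([c:9]3c(OC[CH:8][CH2:5]3)c(C(C)C)c2)C)cc(-c2ccc(N(C)C)cc2)c1C#N)=O`. C9 is a ring carbon with an unpaired electron, and it sits between the carbon carrying the methyl group and the carbon carrying the allyloxy group. In that allyl group, C8 is the inner alkene carbon and C5 the terminal one. What has to change? The C5-C9 bond forms, and C5-C8 drops to a single bond. In the product, C8 carries the unpaired electron.

The change drawn is an attack of an aryl radical on an allyl group that makes a six-membered ring.

What would you expect from the structures alone? The forecaster reasoned that an aryl radical is very reactive. It argued that the step should be strongly exothermic, so the transition state should be early. The forecaster expected the short tether to raise the barrier somewhat. It reasoned that the new bond should remain long at the transition state, and that the tether should pull it slightly tighter than in an untethered addition.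

Now the transition state. How long is the new bond there? The optimised structure has a C5-C9 separation of 2.30 Å at the saddle point, beside C5-C8 measuring 1.34 Å at the saddle point. The forecast of 2.30 Å for C5-C9 came out right to the printed digit. Set beside these, the calculation finds a C5-C8 separation of 1.32 Å in the path's first minimum. On the other side of the step you find C5-C8 of length 1.48 Å at the product end of the path and C5-C9 at 1.51 Å at the path's end.

How high is the climb? One convention comes first: barriers start from the path's first minimum, in gas-phase electronic energy. The source of the energies and coordinates is OrbMol v2, which is a neural network potential. For this step you get a 7.8 kcal/mol barrier. The blind forecast of 7.5 kcal/mol for the barrier lay 0.3 kcal/mol too low. And the overall energy change? The step comes with a reaction energy of -37.9 kcal/mol, between the minima at either end. A single initial conformer underlies the barrier. The potential aims to copy ωB97M-V/def2-TZVPD.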